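`O=c1o[cH:8][cH:9][cH:5][cH:6]1.CC(=O)N[CH:1]=[CH2:3]>>CC(=O)N[C@@H:1]1[C@H:6]2C(=O)O[C@H:8]([CH:9]=[CH:5]2)[CH2:3]1`

`O=c1o[cH:8][cH:9][cH:5][cH:6]1.Cc1ccc([CH:1]=[CH2:3])cc1>>Cc1ccc([C@H:1]2[C@@H:6]3C(=O)O[C@@H:8]([CH:9]=[CH:5]3)[CH2:3]2)cc1`

The pair shown is made of two reactions of a single class: from left to right as drawn, a Diels-Alder reaction of a 2-pyrone with an alkene each time.

The single change between the two reactions is the group on C1: an acetamido group, attached through its nitrogen, in the acetamido member, and a 4-methylphenyl group, attached through a ring carbon, in the 4-methylphenyl member. The left-hand side of each reaction holds two molecules. One is the pyrone, a six-membered ring of the ring oxygen, the carbonyl carbon, C6, C5, C9 and C8, with C8 bonded to the ring oxygen and C6 to the carbonyl carbon. The other is the alkene, with a double bond C1-C3 between the substituted carbon C1 and the methylene end C3. The right-hand side of each reaction holds one molecule, in which C6 and C8 are joined by three two-atom bridges: C1 and C3, C5 and C9, and the carbonyl carbon with the ring oxygen. In both members the new bonds are C6-C1 and C8-C3. C1-C3 drops to a single bond, as do C6-C5 and C9-C8, and C5-C9 rises to a double bond. The changed group stands directly on C1 on both sides, and C1 is an atom whose bonds change. On the left-hand side C1 is an alkene carbon; on the right-hand side it is a ring carbon bonded to C6 and C3. The methyl group of the 4-methylphenyl member lies further off, on the ring carbon opposite the one attached to C1.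

Lower means more negative or less positive, and a lower member is named only where the two differ by more than 1.0 kcal/mol; structures are not part of the comparison: reactants and products are those of B3LYP-D3(BJ)/def2-SVP, and so are the harmonic frequencies; both reaction energies are defined alike: the difference between the separate, relaxed molecules of the two sides, with the left-hand side subtracted; the reaction energies compared come from the single level B3LYP-D3(BJ)/def2-SVP, for the gas phase; in the free energies the temperature is 298.15 K and each molecule is an ideal gas at 1 atm; a product that is one molecule has less free motion than the two reactants had, and only the free energy counts that loss of entropy. Taken in electronic energy, the reaction energy is -21.9 kcal/mol in the acetamido member's case and -23.3 kcal/mol in the 4-methylphenyl member's: the 4-methylphenyl member is lower in reaction energy by 1.4 kcal/mol. In free energy, -3.6 kcal/mol is computed as the reaction energy of the acetamido member, -4.6 kcal/mol as that of the 4-methylphenyl member: too close to call, the difference being 1.0 kcal/mol. The 4-methylphenyl member's reaction energy less the acetamido member's equals the energy of an exchange on paper, in which the 4-methylphenyl member's reaction runs forwards and the acetamido member's backwards. From electronic energy to free energy, +18.3 kcal/mol is the shift of the acetamido member's reaction energy and +18.7 kcal/mol that of the 4-methylphenyl member's; that takes the difference from -1.4 kcal/mol to -1.0 kcal/mol: a change of 0.4 kcal/mol. The count for this class covers 178 pairs built from 125 reactions: signs aside, the median is 18.7 kcal/mol for a reaction energy's shift and 0.3 kcal/mol for a difference's change, and 0.7 kcal/mol bounds the change in eight pairs out of ten; 124 pairs can be ranked in electronic energy, and in free energy the ranking is unchanged in 109, reversed in none and lost, as too close, in 15; that count includes this pair. For one more pair from the class, carry the difference in electronic energy over unchanged; eight times out of ten the difference in free energy lies within 0.7 kcal/mol of that; the ranking is kept in 109 of 124 ranked pairs; one reaction energy alone shifts by 18.7 kcal/mol in the median, at least double the 0.3 kcal/mol of a difference; the counts compare one setting with the other and give no verdict on the harmonic treatment. This pair's own difference changes by 0.4 kcal/mol between the two settings, within the rule's 0.7 kcal/mol; in electronic energy the lower reaction energy belongs to the 4-methylphenyl member; in free energy the call is too close.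

How often such an estimate holds was counted on some computed cases of the class; for further cases it may hold less often.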